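On the board we have an open chain: an aldehyde at one end, then a methylene, an ether oxygen, a second methylene and a primary amine at the other end. The drawn product is a five-membered lactam ring with dihydrogen beside it.

`O=[CH:1]COC[NH2:9]>>O=[C:1]1COC[NH:9]1.[H][H]`

N9-C1 forms and H9-H1 forms; C1-H1 breaks and N9-H9 breaks. For the far side of the step, where the path ends, the product molecules lie side by side in one complex.

In the order reactant end of the path, transition state, product end, the bonds that change have these Wiberg orders (IAO basis, at B3LYP-D3(BJ)/def2-SVP): H9-H1 0.00, 0.34, 0.99; N9-C1 0.05, 0.70, 1.19; C1-H1 0.89, 0.35, 0.00; N9-H9 0.92, 0.42, 0.00.

C1-H1 is the aldehyde's bond to its hydrogen, and H9-H1 is the bond of the dihydrogen molecule; of the bonds that form or break, C1-H1, which breaks, has come furthest at the transition state, 61% of its change in bond order, and H9-H1, which forms, least, 34%.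

A synchronicity of 1 would mean that the bonds that form or break (H9-H1, N9-C1, C1-H1 and N9-H9) have all gone through the same share of their change in bond order at the transition state; it is 0.89.

The IAO charges on the named atoms, at B3LYP-D3(BJ)/def2-SVP, in e, again at the reactant end of the path, the transition state and the product end: H1 0.08, -0.18, -0.02; C1 0.26, 0.38, 0.41; N9 -0.54, -0.41, -0.35; H9 0.24, 0.22, 0.01.

H1 is the hydrogen that starts on the carbonyl carbon and ends in dihydrogen, with the amine hydrogen H9 as its partner. In the calculation, at the transition state H1 is more negative than at the reactant end of the path, by 0.26 e, and than at the product end, by 0.16 e.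

N9 is the amine nitrogen, which keeps one hydrogen in the lactam, and C1 is the carbonyl carbon that it binds, next to the methylene of the chain; among the named atoms N9 and C1 have become more positive on the way to the transition state, by 0.13 e and 0.12 e, more than any other.

Added up over the changing bonds that end at one atom, the Wiberg orders at the reactant end of the path, at the transition state and at the product end come to: H1 (H9-H1 and C1-H1): 0.89, 0.69, 0.99, lowest at the transition state; N9 (N9-C1 and N9-H9): 0.97, 1.12, 1.19, at the transition state neither lowest nor highest by as much as 0.10; C1 (N9-C1 and C1-H1): 0.94, 1.05, 1.19, at the transition state neither lowest nor highest by as much as 0.10.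

Where a labelled atom with two or more changing bonds is more negative at the transition state than at either end of the path, the sum of these bonds' orders is lowest at the transition state, by 0.10 or more against both ends, in 95 of every 100 such atoms in the steps computed for this set as this one was, neither lowest nor highest by that much in 5, and highest in 0; H1 belongs to the 95 with the lowest sum at the transition state.

The four reacting atoms N9, C1, H1 and H9 make up the ring at the transition state, and for the climb to it the calculation gives a barrier of 69.1 kcal/mol in electronic energy above the minimum at the reactant end of the path at ωB97M-V/def2-TZVP//B3LYP-D3(BJ)/def2-SVP in the gas phase.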